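The diene `[CH2:5]=[CH:8][C:9](=[CH2:3])C(F)(F)F` carries a trifluoromethyl group on C9, and its two methylene ends are C3 and C5. The quinone `O=C1C=CC(=O)[C:6](Br)=[CH:2]1` has a bromine on C6 and a hydrogen on C2, and each of these two carbons stands next to a carbonyl carbon. As drawn, from left to right, this step is a Diels-Alder reaction. As drawn, C5-C6 and C3-C2 form, C8-C9 rises to a double bond, and C5-C8, C9-C3 and C6-C2 each drop to a single bond. At the exo transition state the reacting atoms form a ring of six atoms.

The forecaster reasoned that the two carbonyl groups would make the C6-C2 bond a strong electron acceptor. The trifluoromethyl group should leave the diene less electron-rich than plain butadiene, and that should weaken the electronic pairing and lift the barrier. The forecaster expected a further cost from building a bromine-bearing, fully substituted carbon at C6. For the overall energy, the forecaster argued that turning two pi bonds into two sigma bonds should release a great deal, but that the lost cross-conjugation of the quinone and the new quaternary centre should trim the gain.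

Barriers are counted from the separated molecules; unless something else is named they are given in electronic energy, in the gas phase, at ωB97M-V/def2-TZVP//B3LYP-D3(BJ)/def2-SVP. On the exo path the calculation arrives at a barrier in electronic energy above the separated molecules at ωB97M-V/def2-TZVP//B3LYP-D3(BJ)/def2-SVP in the gas phase that comes to 16.6 kcal/mol. The blind forecast of 18.0 kcal/mol for the barrier in electronic energy above the separated molecules at ωB97M-V/def2-TZVP//B3LYP-D3(BJ)/def2-SVP in the gas phase came out 1.4 kcal/mol too high, which counts as a hit.

Zero-point energy enters next, with a barrier in electronic energy with zero-point energy above the separated molecules at ωB97M-V/def2-TZVP//B3LYP-D3(BJ)/def2-SVP in the gas phase that comes to 17.8 kcal/mol. Enthalpy then brings a barrier in enthalpy above the separated molecules at ωB97M-V/def2-TZVP//B3LYP-D3(BJ)/def2-SVP in the gas phase that comes to 17.3 kcal/mol. Free energy is the next kind, and the harmonic treatment yields a barrier in free energy (harmonic, 1 atm) above the separated molecules at ωB97M-V/def2-TZVP//B3LYP-D3(BJ)/def2-SVP in the gas phase that comes to 31.2 kcal/mol. The treatment of low modes after Grimme gives each vibration an entropy between that of a harmonic oscillator and that of a free rotor, closer to the rotor the softer the vibration, while zero-point energy and enthalpy stay harmonic. That treatment yields a barrier in free energy (low modes after Grimme, 1 atm) above the separated molecules at ωB97M-V/def2-TZVP//B3LYP-D3(BJ)/def2-SVP in the gas phase that comes to 32.3 kcal/mol. The standard state is the final variable, with a barrier in free energy (harmonic, 1 M) above the separated molecules at ωB97M-V/def2-TZVP//B3LYP-D3(BJ)/def2-SVP in the gas phase that comes to 29.3 kcal/mol and a barrier in free energy (low modes after Grimme, 1 M) above the separated molecules at ωB97M-V/def2-TZVP//B3LYP-D3(BJ)/def2-SVP in the gas phase that comes to 30.4 kcal/mol.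

Turning to the level of theory, keeping the structures of the saddle point and of the minima on both sides as B3LYP-D3(BJ)/def2-SVP gave them, the barrier in electronic energy above the separated molecules in the gas phase is 9.9 kcal/mol at B3LYP-D3(BJ)/def2-SVP, 8.0 kcal/mol at PBE0-D3(BJ)/def2-SVP, 14.3 kcal/mol at ωB97X-D/def2-SVP, 18.2 kcal/mol at ωB97X-D/def2-TZVP and 16.6 kcal/mol at ωB97M-V/def2-TZVP. Set against the level of the geometry, going from B3LYP-D3(BJ)/def2-SVP to PBE0-D3(BJ)/def2-SVP//B3LYP-D3(BJ)/def2-SVP, in electronic energy in the gas phase, lowers the barrier, counted from the separated molecules, by 1.9 kcal/mol. On the same comparison, going from B3LYP-D3(BJ)/def2-SVP to ωB97X-D/def2-SVP//B3LYP-D3(BJ)/def2-SVP, in electronic energy in the gas phase, raises the barrier, counted from the separated molecules, by 4.4 kcal/mol. The triple-zeta basis appears in the third comparison, where going from B3LYP-D3(BJ)/def2-SVP to ωB97X-D/def2-TZVP//B3LYP-D3(BJ)/def2-SVP, in electronic energy in the gas phase, raises the barrier, counted from the separated molecules, by 8.3 kcal/mol.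

The two ends of the step stand apart by a -49.0 kcal/mol reaction energy in electronic energy between the separate, relaxed molecules of the two sides at ωB97M-V/def2-TZVP//B3LYP-D3(BJ)/def2-SVP in the gas phase. The blind forecast of -31.0 kcal/mol for the reaction energy in electronic energy between the separate, relaxed molecules of the two sides at ωB97M-V/def2-TZVP//B3LYP-D3(BJ)/def2-SVP in the gas phase came out 18.0 kcal/mol too high.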